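Student: How do I work out what this ring contraction costs and what its saddle point looks like, with only the drawings in front of me?

Tutor: Let me set the problem properly. The reaction is `C=[C:8]1[CH:3]=N[CH:2]=[CH:4]1>>C=[C:8]=[CH:4][CH:2]1N=[CH:3]1`, one molecule on each side. Wanted are the barrier and the two distances C3-C2 and C8-C3 at the transition state. For the convention, barriers are counted from the reactant as the data set optimised it on its own; unless something else is named they are given in electronic energy, in the gas phase, at B3LYP-D3/TZVP. The energies are the RGD1 data set's own, at B3LYP-D3/TZVP; the set assigned the saddle point to this reaction with a trained classifier and reports no path followed from it at a DFT level; bond orders and charges are ours, at B3LYP-D3(BJ)/def2-SVP on the data set's geometries.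

Now the solution, beginning with the drawings. The reactant is a ring of five atoms: C8, C3, the nitrogen, C2 and C4. C8 also carries a methylene group outside the ring. In the product, C3, C2 and the nitrogen make a ring of three atoms, and C2 holds a chain of three carbons with two double bonds in a row. Setting the two drawings side by side gives the list of changes. C3-C2 forms. C8-C3 breaks. C8-C4 rises to a double bond, and C2-C4 drops to a single bond. The four atoms C3, C2, C4 and C8 are the reacting ring at the saddle point.

What kind of transition state should a solver picture? The forecaster reasoned that the reactant has conjugation over its whole ring and the outer double bond. It reasoned that the product holds a small unsaturated ring and a cumulated pair of double bonds, so the step should cost a great deal of energy. The forecaster concluded that the saddle point should lie on the product's side. The new bond was therefore expected to be fairly short already. The breaking bond was expected to be stretched yet still engaged, since the forecaster thought that C3 must keep contact with both partners while bonding is handed over.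

For the geometry the calculation gives C3-C2 at 1.73 Å and C8-C3 at 2.09 Å at the transition state. On the forming bond, the forecast of 1.92 Å for C3-C2 came out 0.19 Å too long. On the breaking bond, the forecast of 2.22 Å for C8-C3 came out 0.13 Å too long, which counts as a hit.

How far has each bond come? Here by bond order is meant the Wiberg bond order in the IAO basis, by charge the IAO charge, at B3LYP-D3(BJ)/def2-SVP on the data set's geometries. On that measure, C3-C2 has made 60% of its change in bond order at the transition state, and C8-C3 has made 62% of its change in bond order. The calculation's verdict on position is that this is a late transition state.

Now the height. The forecaster argued that the barrier should exceed the energy cost of the reaction. It expected a further amount on top for the cramped, bicyclic-like shape of the saddle point.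

For the two sides the calculation gives a reaction energy of 51.6 kcal/mol in electronic energy at B3LYP-D3/TZVP in the gas phase (between the molecules of the two sides, each as the data set optimised it on its own). For the climb itself it gives a barrier of 97.5 kcal/mol in electronic energy at B3LYP-D3/TZVP in the gas phase (above the reactant as the data set optimised it on its own). Seen from the other side, the calculation gives a reverse barrier of 45.9 kcal/mol in electronic energy at B3LYP-D3/TZVP in the gas phase (above the product as the data set optimised it on its own). On the height, the blind forecast of 53.0 kcal/mol for the barrier in electronic energy at B3LYP-D3/TZVP in the gas phase (above the reactant as the data set optimised it on its own) came out 44.5 kcal/mol too low.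

In short: a barrier of 97.5 kcal/mol in electronic energy at B3LYP-D3/TZVP in the gas phase (above the reactant as the data set optimised it on its own); C3-C2 at 1.73 Å and C8-C3 at 2.09 Å at the transition state.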